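How close do the two reacting carbons come at the transition state of this step, and how high is its barrier?

The step is drawn as `c1(OC[CH:6]=[CH2:7])[c:5]n(-c2ccc(Cl)cc2)nc1C(=O)n1c(C(F)(F)F)cc(n1)-c1occc1>>FC(F)(F)c1n(nc(c1)-c1ccco1)C(=O)c1c2OC[C@@H:6]([c:5]2n(n1)-c1ccc(Cl)cc1)[CH2:7]`. The change drawn is a closure of a five-membered ring by an aryl radical at an allyl group.

In the reactant, C5 is a ring carbon with no hydrogen, drawn as the radical centre. It is bonded to the nitrogen bearing the chlorophenyl group and to the ring carbon bearing the allyl ether oxygen. That oxygen links through a methylene group to C6, and C6 is joined to C7 by a double bond. The third ring carbon carries the carbonyl group, whose other bond goes to a nitrogen of a second ring with a furyl group and a trifluoromethyl group.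

One bond forms, C6-C5, and no bond breaks as drawn. C7-C6 drops to a single bond, and in the product C7 is a methylene end drawn as the radical centre.

How long is the forming bond at the transition state, and how much has C7-C6 changed there? The optimised saddle point shows a C6-C5 separation of 2.23 Å at the saddle point and C7-C6 at 1.35 Å at the transition state. Beside these stand C7-C6 at 1.33 Å at the reactant end, C6-C5 at 1.50 Å in the path's last minimum and C7-C6 at 1.48 Å at the product end of the path.

How high is the barrier, and what is the energy of the product side? The neural network potential OrbMol v2 provided both energies and geometries. For the energies, barriers start from the starting minimum, in gas-phase electronic energy. The step faces a 2.4 kcal/mol barrier. It comes with a reaction energy of -29.7 kcal/mol from one end of the path to the other. The path was followed from a single initial conformer. The potential approximates ωB97M-V with def2-TZVPD.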